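`N#CC[C:9]1=[CH:2][CH2:5][S:3](=O)(=O)[C@@H:6]1c1ccccc1`

Two groups sit on adjacent carbons of the reactant's ring, a phenyl group on C6 and a cyanomethyl group on C9, in the reaction `N#CC[C:9]1=[CH:2][CH2:5][S:3](=O)(=O)[C@@H:6]1c1ccccc1>>N#CC/[C:9]([CH:2]=[CH2:5])=[CH:6]/c1ccccc1.O=[S:3]=O`.

The step drawn here, read from left to right, is a cheletropic loss of sulfur dioxide from a 3-sulfolene to a diene.

The reactant is a five-membered ring of four carbons and one sulfur, closed through C9, C2, C5, S3 and C6 in that order. S3 carries two oxo groups and is bonded to both C5 and C6. C5 is a methylene carbon with two hydrogens and no other substituent. C6 bears one hydrogen and the phenyl group, and it is the one stereocentre of the ring, drawn with a defined configuration. C9 and C2 share the double bond of the ring. C2 bears one hydrogen, and C9 bears the cyanomethyl group, whose methylene carbon links the cyano group to the ring. The cyano group and the phenyl group hold none of the bonds that change.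

The two bonds from sulfur to carbon, C5-S3 and C6-S3, break, and the ring opens. The other three changes lie along the carbon chain C5, C2, C9, C6. C2-C9 drops to a single bond. C5-C2 rises to a double bond, and C9-C6 rises to a double bond. The products are sulfur dioxide, `O=[S:3]=O`, which is S3 with its two oxygens and no bond to carbon, and the open-chain diene `[CH2:5]=[CH:2]/[C:9](=[CH:6]\c1ccccc1)CC#N`. In the diene, C5 is a terminal methylene carbon, C9 bears the cyanomethyl group at an inner position, and C6 is no longer a stereocentre: it bears its hydrogen and the phenyl group on a double bond of defined configuration.

B3LYP-D3(BJ)/def2-SVP, gas phase, for energies, geometries and harmonic frequencies alike; in this class one molecule passes through the saddle point, and both barriers count from the reactant at its lowest located minimum.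

Zero-point energy is what a molecule's vibrations keep at absolute zero; a barrier takes in its change from starting point to saddle point.

21.2 kcal/mol in electronic energy, 19.0 kcal/mol with zero-point energy: a correction of -2.2 kcal/mol.

In the 488 reactions counted for this class the median correction is -2.0 kcal/mol, four in five from -2.2 kcal/mol to -1.7 kcal/mol.

For a further reaction of the class: its electronic barrier less 2.0 kcal/mol, margin 0.3 kcal/mol: enough in at least four of five counted reactions.

21.2 kcal/mol less 2.0 kcal/mol leaves 19.2 kcal/mol; computed: 19.0 kcal/mol; the gap, 0.2 kcal/mol, lies inside the margin. With the geometries unchanged, a better level, ωB97M-V/def2-TZVP, gives this step an electronic barrier of 35.9 kcal/mol.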